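Two bonds have to be made and two broken in `[H]/N=[CH:8]\[C:5](N)=O.N[NH2:1]>>N[CH:5]=O.[H]/N=[CH:8]\[NH:1]N`: C5-H1 and C8-N1 form, while N1-H1 and C5-C8 break. The steps classed with this one are steps that start from two molecules, taken from a public data set and computed anew; they share one pattern of bonds with it: a carbon-hydrogen bond forms, a carbon-nitrogen bond forms, a carbon-carbon bond breaks and a hydrogen-nitrogen bond breaks. The sorting looks at the changing bonds and at which of them share an atom, at nothing beyond in the molecules; the members hold up to 10 non-hydrogen atoms. The C5-C8 bond is the link between the two functional groups of `[H]/N=[CH:8]\[C:5](N)=O`: on one side an amide, with C5 as its carbonyl carbon bearing the oxygen and an amino group, on the other an imine, with C8 bearing one hydrogen and a double bond to a nitrogen that carries a hydrogen of its own. The other reactant, `N[NH2:1]`, is hydrazine: two nitrogens joined by a single bond, each with two hydrogens, of which N1 is the nitrogen that reacts and H1 the hydrogen on it that moves. H1 goes to the amide carbon C5, N1 to the imine carbon C8. At the saddle point C5, C8, N1 and H1 form a ring of four atoms. The products are formamide, `N[CH:5]=O`, where C5 now bears the former H1 in place of the imine carbon, and `[H]/N=[CH:8]\[NH:1]N`, where C8 now bears the hydrazine residue through N1, which has one hydrogen left. Geometries from B3LYP-D3(BJ)/def2-SVP; on them electronic energies in the gas phase, barriers from the separated molecules. This step's barrier reads 56.2 kcal/mol at B3LYP-D3(BJ)/def2-SVP and 61.6 kcal/mol at ωB97M-V/def2-TZVP, a move by +5.4 kcal/mol. Among the 90 steps of its class computed alike the median move is +7.3 kcal/mol; between +3.6 kcal/mol and +8.7 kcal/mol lie eight of ten: this step lies inside that span. For a next step computed alike expect the barrier at ωB97M-V/def2-TZVP within 3.7 kcal/mol of its barrier at B3LYP-D3(BJ)/def2-SVP plus the class's median: the sum lay that near in eight of ten or more of the steps counted. On this step itself the barrier at B3LYP-D3(BJ)/def2-SVP lies 5.4 kcal/mol from the one at ωB97M-V/def2-TZVP; the median added brings it to 63.5 kcal/mol, 1.9 kcal/mol away: within the allowance. This step is itself among the 90 steps counted.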